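At the reactant end of the path two separate molecules lie side by side, and every bond is still as drawn. The first partner is `CC(=O)[C:5]#[N+:4][O-:9]`. Its carbon C5 carries an acetyl group and is joined by a triple bond to N4, which bears a formal positive charge. N4 is in turn bonded to O9, which bears a formal negative charge. The second partner is `CS[C:8](C)=[CH2:3]`. Its carbon C8 holds a methyl group and a methylthio group and is joined by a double bond to the methylene carbon C3. The product `CS[C@:8]1(C)[C:5](C(C)=O)=[N:4][O:9][CH2:3]1` is a ring of five atoms built from C8, C5, N4, O9 and C3. Reading the two sides against each other gives the list of changes. C5-C8 forms. O9-C3 forms. C5-N4 drops to a double bond, and C8-C3 drops to a single bond. At the transition state the reacting atoms form a ring of five atoms.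

Three questions are open. Where on the path does the transition state lie? How far apart do the atoms of the two new bonds stand at a given point? How high is the barrier?

Two conventions are needed for the answers. For the bonds, by bond order is meant the Wiberg bond order in the IAO basis. For the energies, the level is B3LYP-D3(BJ)/def2-SVP in the gas phase and the energies are given in electronic energy, unless something else is named; a barrier is counted from the complex of the two partners.

The place to look on the reactant side of the path is the pair of gaps that the new bonds have to close, one between C5 and C8 and one between O9 and C3. In the calculation, at 26% of the stretch of the path in which the bonds change the electronic energy at B3LYP-D3(BJ)/def2-SVP in the gas phase is 20.7 kcal/mol above the complex of the two partners, with C5-C8 at 2.36 Å (bond order 0.20), O9-C3 at 2.29 Å (0.17).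

The next thing to locate is the top of the profile. According to the computed path, the transition state comes at 36% of the stretch of the path in which the bonds change. As for its character, judged by how far the bond changes have come, the transition state is early. The height of this point comes out as a 21.9 kcal/mol barrier in electronic energy above the complex of the two partners at B3LYP-D3(BJ)/def2-SVP in the gas phase. A single-point energy on the same geometries gives a 25.7 kcal/mol barrier in electronic energy above the complex of the two partners at ωB97M-V/def2-TZVP//B3LYP-D3(BJ)/def2-SVP in the gas phase.

How does each new bond proceed through its own change? For the carbon-carbon bond, C5-C8 reaches half of its change at 49% of the stretch of the path in which the bonds change. For the carbon-oxygen bond, O9-C3 reaches half of its change at 53% of that stretch. On the form of the profile as a whole, the path has a single stage.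

What remains is the product side, where the same two contacts are to be read once again along with the energy. There, at 75% of the stretch of the path in which the bonds change the electronic energy at B3LYP-D3(BJ)/def2-SVP in the gas phase is 1.7 kcal/mol above the complex of the two partners, with C5-C8 at 1.83 Å (bond order 0.80), O9-C3 at 1.83 Å (0.71).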